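`O=C(C(F)(F)F)[C:4]1=[CH:7][CH2:9][N:8]=[N:6][CH2:5]1`

A trifluoroacetyl group, a ketone carbonyl bearing a trifluoromethyl group, sits on C4 of the ring in the reaction `O=C(C(F)(F)F)[C:4]1=[CH:7][CH2:9][N:8]=[N:6][CH2:5]1>>O=C(C(F)(F)F)[C:4]([CH:7]=[CH2:9])=[CH2:5].[N:8]#[N:6]`. The step drawn here, read from left to right, is a retro-Diels-Alder loss of dinitrogen from a 3,6-dihydropyridazine to a diene. The reactant `O=C([C:4]1=[CH:7][CH2:9][N:8]=[N:6][CH2:5]1)C(F)(F)F` contains a six-membered ring of four carbons and two nitrogens, read around as C4, C7, C9, N8, N6, C5 and back to C4. C4 and C7 share the carbon-carbon double bond of the ring. C4 carries the acyl group as its one substituent outside the ring, through a direct bond to the carbonyl carbon, and C7 carries one hydrogen. C9 and C5 are methylene carbons, each with two hydrogens, and each is bonded to one nitrogen of the N6-N8 double bond: C9 to N8, C5 to N6. C5 stands directly next to the acyl-bearing C4, whereas C7 lies between C4 and C9. The two nitrogens carry neither hydrogen nor substituent, and no atom of the reactant has a formal charge. Two bonds break, C9-N8 and C5-N6, and these are the two links that hold the nitrogens in the ring. All three carbon-carbon bonds of the ring change order: C9-C7 rises to a double bond, C4-C5 rises to a double bond, and C7-C4 drops to a single bond. The two nitrogens leave as the triple bond of dinitrogen `N#N`. The other product is the open-chain diene `[CH2:9]=[CH:7][C:4](=[CH2:5])C(=O)C(F)(F)F`, with C5 and C9 as its methylene ends. On geometries from B3LYP-D3(BJ)/def2-SVP throughout: electronic energies in the gas phase, with barriers from the reactant at its lowest located minimum. The barrier of this step: 11.4 kcal/mol at M06-2X/def2-TZVP; 12.6 kcal/mol at ωB97M-V/def2-TZVP; the move, +1.2 kcal/mol. The 326 steps of its class computed alike show +1.1 kcal/mol in the median for that change, eight of ten between +0.9 kcal/mol and +1.5 kcal/mol: this step lies inside that span. Add the class's median to a barrier at M06-2X/def2-TZVP: in eight of ten or more of these steps the sum lay within 0.4 kcal/mol of the barrier at ωB97M-V/def2-TZVP; on a next step of the class allow for as much. On this step itself 11.4 kcal/mol with the median added gives 12.5 kcal/mol, 0.1 kcal/mol from the 12.6 kcal/mol at ωB97M-V/def2-TZVP: within that allowance.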